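An aryl group sits on one reacting nitrogen and a nitro group on one reacting carbon in `CSc1ccc([N:7]=[N+:6]=[N-:3])cc1.O=[N+]([O-])[CH:4]=[CH2:5]>>CSc1ccc([N:7]2[N:6]=[N:3][C@H:4]([N+](=O)[O-])[CH2:5]2)cc1`. As drawn, from left to right, this step is a 1,3-dipolar cycloaddition of an azide to an alkene. The azide `CSc1ccc([N:7]=[N+:6]=[N-:3])cc1` is a chain of three nitrogens, N7, N6 and N3, drawn with a positive formal charge on the central N6 and a negative one on the end atom N3. N7 is the nitrogen bonded to the aryl group, a benzene ring that carries a methylsulfanyl group para to N7. The alkene `[CH2:5]=[CH:4][N+](=O)[O-]` is nitroethene: C4 bears the nitro group and one hydrogen, and C5 is a methylene end with no substituent. Two bonds form in this step, and each joins the azide to the alkene. N7-C5 forms between the aryl-bearing nitrogen and the methylene carbon. N3-C4 forms at the other end of the azide, between the nitrogen drawn with the negative charge and the nitro-bearing carbon. C5-C4 drops to a single bond. The drawing also shows the nitrogen-nitrogen bond at the aryl end as double in the azide and single in the product. In the product `CSc1ccc([N:7]2[CH2:5][C@@H:4]([N+](=O)[O-])[N:3]=[N:6]2)cc1`, the atoms N7, N6, N3, C4 and C5 make up a five-membered ring, and the formal charges on N6 and N3 are gone. C4 now carries four different substituents and is drawn with one defined configuration. No structure was relaxed in a solvent model: each such model acts on the gas-phase geometries as they are; one level serves throughout, B3LYP-D3(BJ)/def2-SVP, and the energies are electronic; each barrier stands above the separated molecules. This step's barrier stands at 9.6 kcal/mol in the gas phase and at 10.5 kcal/mol in a conductor-like polarizable continuum model of toluene: a change of +0.9 kcal/mol. With 759 steps of this class counted, the same change of medium shifts the barrier by +0.9 kcal/mol in the median, and by +0.4 kcal/mol to +1.6 kcal/mol in eight of ten; this step, itself counted, lies within that span. If a further step of this class is in question, the barrier in the gas phase plus 0.9 kcal/mol serves as the estimate of the one in the conductor-like model of toluene; the margin on that is 0.7 kcal/mol, the farthest that the span runs from its median; that margin is on the change of medium alone; more than half of the median shift is margin here (0.7 kcal/mol of 0.9 kcal/mol): the direction carries to a further step, the size much less so. Put to this step, the rule gives 9.6 kcal/mol plus 0.9 kcal/mol, or 10.5 kcal/mol: to the tenth the barrier computed in the conductor-like model of toluene; had nothing been added, 0.9 kcal/mol would lie between the two.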